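Start with what the drawing can settle: `C=C(OC)/[CH:2]=[CH:7]\[CH:3]=[CH:1]/[CH2:8]C>>C=C(OC)[CH2:2]/[CH:7]=[CH:3]\[CH:1]=[CH:8]\C`. On the left, C8 carries a methyl group and H8, while C2 is bonded to a carbon that bears a methoxy group and a methylene end. On the right, the former H8 is bonded to C2. H8-C2 forms and H8-C8 breaks. C3-C7 rises to a double bond and C7-C2 drops to a single bond. C8-C1 rises to a double bond and C1-C3 drops to a single bond.

As drawn, from left to right, this step is a [1,5]-sigmatropic hydrogen shift.

The drawing leaves two things open. How high is the saddle point, and what exactly does "high" refer to? Any figure needs its terms stated, and here they are: energies are given in electronic energy at ωB97M-V/def2-TZVP//B3LYP-D3(BJ)/def2-SVP in the gas phase, unless something else is named, and a barrier is counted from the reactant at its lowest located minimum. On those terms, the saddle point carries a 38.4 kcal/mol barrier in electronic energy above the reactant at its lowest located minimum at ωB97M-V/def2-TZVP//B3LYP-D3(BJ)/def2-SVP in the gas phase.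

Is that the figure to quote? What happens once zero-point energy is counted? The calculation places the step at a 34.7 kcal/mol barrier in electronic energy with zero-point energy above the reactant at its lowest located minimum at ωB97M-V/def2-TZVP//B3LYP-D3(BJ)/def2-SVP in the gas phase. What about enthalpy? The saddle point comes with a 34.1 kcal/mol barrier in enthalpy above the reactant at its lowest located minimum at ωB97M-V/def2-TZVP//B3LYP-D3(BJ)/def2-SVP in the gas phase. And free energy? The harmonic treatment yields a 36.2 kcal/mol barrier in free energy (harmonic, 1 atm) above the reactant at its lowest located minimum at ωB97M-V/def2-TZVP//B3LYP-D3(BJ)/def2-SVP in the gas phase. Do the low modes need a second look? Their separate treatment yields a 35.5 kcal/mol barrier in free energy (low modes after Grimme, 1 atm) above the reactant at its lowest located minimum at ωB97M-V/def2-TZVP//B3LYP-D3(BJ)/def2-SVP in the gas phase.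

One convention remains to be checked. The standard state of a free energy is the reference pressure or concentration at which each species is taken to be present, and for a dissolved species it is a concentration. With that reference, the step has a 36.2 kcal/mol barrier in free energy (harmonic, 1 M) above the reactant at its lowest located minimum at ωB97M-V/def2-TZVP//B3LYP-D3(BJ)/def2-SVP in the gas phase, and beside it stands a 35.5 kcal/mol barrier in free energy (low modes after Grimme, 1 M) above the reactant at its lowest located minimum at ωB97M-V/def2-TZVP//B3LYP-D3(BJ)/def2-SVP in the gas phase.

Now keep the geometries and change the method. What does each level give? With the saddle point and the minima on both sides kept as optimised at B3LYP-D3(BJ)/def2-SVP, the barrier in electronic energy above the reactant at its lowest located minimum in the gas phase comes to 37.1 kcal/mol at B3LYP-D3(BJ)/def2-SVP, 38.2 kcal/mol at B3LYP-D3(BJ)/6-31G(d), 38.2 kcal/mol at ωB97X-D/6-311+G(d,p), 38.6 kcal/mol at ωB97X-D/def2-TZVP and 38.4 kcal/mol at ωB97M-V/def2-TZVP. How large is each departure from the level of the geometry? In electronic energy in the gas phase, the change from B3LYP-D3(BJ)/def2-SVP to B3LYP-D3(BJ)/6-31G(d)//B3LYP-D3(BJ)/def2-SVP raises the barrier, counted from the reactant at its lowest located minimum, by 1.1 kcal/mol. Next, in electronic energy in the gas phase, the change from B3LYP-D3(BJ)/def2-SVP to ωB97X-D/def2-TZVP//B3LYP-D3(BJ)/def2-SVP raises the barrier, counted from the reactant at its lowest located minimum, by 1.5 kcal/mol.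

Does a surrounding continuum alter the picture? Going from the gas phase to a conductor-like polarizable continuum model of acetonitrile at B3LYP-D3(BJ)/def2-SVP, in electronic energy, moves the barrier, counted from the reactant at its lowest located minimum, by 0.4 kcal/mol, which counts as about the same. For the other model of that medium, going from the gas phase to the SMD (solvation model based on density) continuum model of acetonitrile at B3LYP-D3(BJ)/def2-SVP, in electronic energy, moves the barrier, counted from the reactant at its lowest located minimum, by 0.6 kcal/mol, which counts as about the same. Turning to a second medium, going from the gas phase to a conductor-like polarizable continuum model of toluene at B3LYP-D3(BJ)/def2-SVP, in electronic energy, moves the barrier, counted from the reactant at its lowest located minimum, by 0.2 kcal/mol, which counts as about the same. And for its other model, going from the gas phase to the SMD (solvation model based on density) continuum model of toluene at B3LYP-D3(BJ)/def2-SVP, in electronic energy, moves the barrier, counted from the reactant at its lowest located minimum, by 0.3 kcal/mol, which counts as about the same.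

Where does the step lead? The step shows a -1.5 kcal/mol reaction energy in electronic energy between the minima at the two ends of the path at B3LYP-D3(BJ)/def2-SVP in the gas phase. The step has a -2.7 kcal/mol reaction energy in electronic energy between the minima at the two ends of the path at ωB97M-V/def2-TZVP//B3LYP-D3(BJ)/def2-SVP in the gas phase.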